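`C[N+:2]([B-:1](F)(F)[CH2:9][C:8](c1c(F)c(F)c(F)c(F)c1F)=[CH2:6])=[CH2:3]>>C[N:2]([B:1](F)F)[CH2:3][CH2:6][C:8](c1c(F)c(F)c(F)c(F)c1F)=[CH2:9]`

`C[N+:2]([B-:1](F)(F)[CH2:9][C:8](c1cccc(C#N)c1)=[CH2:6])=[CH2:3]>>C[N:2]([B:1](F)F)[CH2:3][CH2:6][C:8](c1cccc(C#N)c1)=[CH2:9]`

As drawn, from left to right, either reaction is a transfer of the allyl group from boron to the imine carbon within the adduct of an allylborane with an imine, over a ring of six, giving an aminoborane.

One swap separates the two structures: the aryl group on C8. The pentafluorophenyl member has fluorine on all five free ring carbons of that group; the 3-cyanophenyl member has one cyano group meta to C8 and hydrogen on the remaining ring carbons. Everything else is shared. Each reactant has a boron, B1, carrying two fluorines and bonded to N2 and to the methylene carbon C9. N2 carries a methyl group and a double bond to the methylene end C3, so N2 is formally cationic and B1 formally anionic. C9 is bonded to C8, and C8 has a double bond to the methylene end C6. Going round: B1, N2, C3, C6, C8, C9 are the six atoms of the ring, with the link between C3 and C6 still open in the reactant.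

In both members C6-C3 forms and C9-B1 breaks. In the same step C8-C9 rises to a double bond, while C6-C8 and N2-C3 each drop to a single bond. The aryl group sits on C8, and C8 stands next to C6 and C9, the atoms where the new bond forms and the old one breaks. The products are uncharged aminoboranes: N2 holds the methyl group, the difluoroboryl group and C3; C3 is bonded to C6, C6 to C8, and C8 carries the aryl group and the methylene end C9.

Every barrier below is an electronic energy in the gas phase; a barrier means, for both members, the height above the reactant at its lowest located minimum; each structure is the one optimised at B3LYP-D3(BJ)/def2-SVP, whatever the level of its energy; which barrier is the lower is said only for gaps over 1.0 kcal/mol.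

At M06-2X/def2-TZVP one finds a barrier of 10.1 kcal/mol for the pentafluorophenyl member and of 8.0 kcal/mol for the 3-cyanophenyl member; between the two lies a gap of 2.1 kcal/mol, the 3-cyanophenyl member being the lower.

For the pentafluorophenyl member the barrier at ωB97M-V/def2-TZVP is 11.1 kcal/mol, for the 3-cyanophenyl member it is 8.9 kcal/mol; the 3-cyanophenyl member's is the lower by 2.2 kcal/mol.

Between M06-2X/def2-TZVP and ωB97M-V/def2-TZVP the two barriers move by +1.0 kcal/mol (the pentafluorophenyl member) and +0.9 kcal/mol (the 3-cyanophenyl member); the gap, the 3-cyanophenyl member's barrier less the pentafluorophenyl member's, goes from -2.1 kcal/mol to -2.2 kcal/mol: a move of 0.1 kcal/mol.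

For the 182 pairs counted in this class, which 134 reactions make up, by size, the median move is 0.9 kcal/mol for a barrier and 0.2 kcal/mol for a gap, and eight gaps of ten move by 0.4 kcal/mol or less; of the 130 pairs whose gap is called at M06-2X/def2-TZVP, the order at ωB97M-V/def2-TZVP is the same in 127, the reverse in none and too close to call in 3; this pair is among those counted.

Turning to a further pair of the class, what the gap is at M06-2X/def2-TZVP serves as the estimate at ωB97M-V/def2-TZVP, and eight of ten stay within 0.4 kcal/mol of that; a barrier by itself moves by 0.9 kcal/mol in the median, at least twice as far as a gap (0.2 kcal/mol); how true either level is lies outside these numbers.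

With 0.1 kcal/mol, the move of this pair's gap lies within the allowance of 0.4 kcal/mol; the pair's order holds: the 3-cyanophenyl member has the lower barrier at M06-2X/def2-TZVP and at ωB97M-V/def2-TZVP.

How often such an estimate holds was counted on some computed cases of the class; for further cases it may hold less often.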